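I start from what the forecaster could see. It had the two structures, the list of bonds that change, and the method. It had no number from the calculation.

The reactant is `[H]/N=C(\C)C(C)(O)C#C` and the product is `C#CC(C)(N)C(C)=O`. With labels the step reads `[H]/[N:6]=[C:9](\C)[C:3](C)([C:7]#C)[OH:1]>>C#[C:7][C:9](C)([NH2:6])[C:3](C)=[O:1]`. I read the drawing. C3 carries the hydroxyl group and the ethynyl carbon C7. Next to it sits the imine carbon C9. C3-C7 breaks. C9-C7 forms. O1-H1 breaks. N6-H1 forms. The reacting atoms make a ring of six atoms at the saddle point. That is all the drawing tells me.

Now the forecast. The forecaster reasoned that the ethynyl group would slide across while the proton hops. It expected the departing proton to push O1 toward the carbonyl and help expel the migrating group. It thought that the arriving proton would make C9 ready to receive C7. The forecaster argued that a neutral rearrangement with nothing to carry the proton should demand much reorganization at once, so the climb was expected to be costly. The proton was expected roughly midway between O1 and N6, somewhat nearer to the oxygen. The forecaster reasoned that the oxygen side should keep it since the migration would be only partly done. Weighing energy release against heavy reorganization, the forecaster concluded that the transition state should be central.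

I turn to the calculation. Geometry comes ahead of energy. Where is the proton? The calculation gives an N6-H1 distance of 1.04 Å at the transition state and an O1-H1 distance of 1.93 Å. For scale, the calculation gives an O1-H1 distance of 0.98 Å at the reactant end of the path, and an N6-H1 distance of 1.02 Å at the product end of the path.

Next the carbon skeleton. The saddle point shows a C3-C7 distance of 1.81 Å at the transition state and a C9-C7 distance of 2.04 Å.

I want bond orders too. A convention is due: by bond order is meant the Wiberg bond order in the IAO basis, by charge the IAO charge, at B3LYP-D3(BJ)/def2-SVP. For the proton pair, O1-H1 stands at 92% of its change in bond order at the transition state, and N6-H1 stands at 89% of its change in bond order. For the migrating carbon, C3-C7 stands at 49% of its change in bond order, and C9-C7 stands at 31% of its change in bond order. As for the sequence, along the path O1-H1 changes before C3-C7, and along the path C9-C7 lags behind N6-H1. The path has a single stage.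

What moves at the top? The calculation gives a single imaginary frequency of 466i cm-1. In that mode, C3-C7 makes up 51% of the stretching of the four forming and breaking bonds in the imaginary mode, and N6-H1 makes up 1% of the stretching of the four forming and breaking bonds in the imaginary mode.

Now the energy. Again a convention is due: energies are given in electronic energy at M06-2X/def2-TZVP//B3LYP-D3(BJ)/def2-SVP in the gas phase, unless something else is named, and a barrier is counted from the minimum at the reactant end of the path. The calculation gives a barrier of 40.8 kcal/mol in electronic energy above the minimum at the reactant end of the path at M06-2X/def2-TZVP//B3LYP-D3(BJ)/def2-SVP in the gas phase. It also gives a reaction energy of -4.9 kcal/mol in electronic energy between the minima at the two ends of the path at M06-2X/def2-TZVP//B3LYP-D3(BJ)/def2-SVP in the gas phase.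

I go through the items one at a time. On the nitrogen side of the proton: the blind forecast of 1.30 Å for N6-H1 at the transition state came out 0.26 Å too long. On the oxygen side: the forecast of 1.20 Å for O1-H1 came out 0.73 Å too short. On the place of the saddle point along the path: the blind forecast that the transition state would be central does not hold: the transition state is late. On the height of the climb: the blind forecast of 38.0 kcal/mol for the barrier in electronic energy above the minimum at the reactant end of the path at M06-2X/def2-TZVP//B3LYP-D3(BJ)/def2-SVP in the gas phase came out 2.8 kcal/mol too low.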